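What do the structures show before anything is computed? In `[CH2:4]=[S+:6][O-:8].C/[CH:1]=[CH:5]\C(F)(F)F>>C[C@H:1]1[CH2:4][S:6][O:8][C@H:5]1C(F)(F)F`, C1 carries a methyl group, C5 carries a trifluoromethyl group, and C4 is a methylene end joined to S6, which carries O8. As drawn, from left to right, this step is a 1,3-dipolar cycloaddition of a sulfine (a thiocarbonyl oxide) to an alkene. What has to change? C4-C1 and O8-C5 form, C1-C5 drops to a single bond and C4-S6 drops to a single bond, and the product ring holds five atoms: C1, C4, S6, O8 and C5.

How hard should that be? The forecaster reasoned that the sulfine would be a reactive dipole and that the alkene would be an activated partner. It reasoned that the cis arrangement on the alkene and the lost conjugation of the sulfine would add to the barrier. The forecaster expected energy to be released, since two pi systems would be traded for two new sigma bonds and a five-membered ring. It thought that the weak sulfur-oxygen single bond would hold back some of that gain, and that the cis methyl and trifluoromethyl groups on adjacent ring carbons would do the same.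

Before any height can be quoted, what is being counted has to be settled: barriers are counted from the separated molecules; unless something else is named they are given in electronic energy, in the gas phase, at ωB97M-V/def2-TZVP//B3LYP-D3(BJ)/def2-SVP. For this saddle point the calculation arrives at a 21.5 kcal/mol barrier in electronic energy above the separated molecules at ωB97M-V/def2-TZVP//B3LYP-D3(BJ)/def2-SVP in the gas phase. The blind forecast of 17.0 kcal/mol for the barrier in electronic energy above the separated molecules at ωB97M-V/def2-TZVP//B3LYP-D3(BJ)/def2-SVP in the gas phase lies 4.5 kcal/mol under the calculated value.

Where else could the count start? The two partners also form a complex, the minimum at the reactant end of the path. From that minimum the climb amounts to a 24.9 kcal/mol barrier in electronic energy above the complex of the two partners at ωB97M-V/def2-TZVP//B3LYP-D3(BJ)/def2-SVP in the gas phase. How far apart do the two starting points lie? Counted from the complex of the two partners the barrier in electronic energy at B3LYP-D3(BJ)/def2-SVP in the gas phase is 5.9 kcal/mol higher than counted from the separated molecules. One caution: in a basis of this size each partner borrows the other's basis functions once the two are close, which lowers the complex and the transition state by a few kcal/mol against the separated molecules (basis-set superposition).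

Can the height be trusted to stay put when only the method changes? Keeping the structures of the saddle point and of the minima on both sides as B3LYP-D3(BJ)/def2-SVP gave them, the barrier in electronic energy above the separated molecules in the gas phase is 9.7 kcal/mol at B3LYP-D3(BJ)/def2-SVP, 17.8 kcal/mol at B3LYP/6-31G(d), 19.0 kcal/mol at B3LYP-D3(BJ)/def2-TZVP, 24.5 kcal/mol at ωB97X-D/def2-TZVP and 21.5 kcal/mol at ωB97M-V/def2-TZVP. Each of these can be read as a shift from the first value, the one belonging to the method that made the geometries. To begin with, in electronic energy in the gas phase, the change from B3LYP-D3(BJ)/def2-SVP to B3LYP/6-31G(d)//B3LYP-D3(BJ)/def2-SVP raises the barrier, counted from the separated molecules, by 8.2 kcal/mol. Next, in electronic energy in the gas phase, the change from B3LYP-D3(BJ)/def2-SVP to B3LYP-D3(BJ)/def2-TZVP//B3LYP-D3(BJ)/def2-SVP raises the barrier, counted from the separated molecules, by 9.3 kcal/mol. Last, in electronic energy in the gas phase, the change from B3LYP-D3(BJ)/def2-SVP to ωB97X-D/def2-TZVP//B3LYP-D3(BJ)/def2-SVP raises the barrier, counted from the separated molecules, by 14.8 kcal/mol.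

Does a surrounding medium alter the barrier? Going from the gas phase to a conductor-like polarizable continuum model of toluene at B3LYP-D3(BJ)/def2-SVP, in electronic energy, moves the barrier, counted from the separated molecules, by 0.8 kcal/mol, which counts as about the same. And with a second model, going from the gas phase to the SMD (solvation model based on density) continuum model of toluene at B3LYP-D3(BJ)/def2-SVP, in electronic energy, moves the barrier, counted from the separated molecules, by 0.3 kcal/mol, which counts as about the same. Turning to the other solvent, going from the gas phase to a conductor-like polarizable continuum model of acetonitrile at B3LYP-D3(BJ)/def2-SVP, in electronic energy, raises the barrier, counted from the separated molecules, by 1.3 kcal/mol. Once more with a second model, going from the gas phase to the SMD (solvation model based on density) continuum model of acetonitrile at B3LYP-D3(BJ)/def2-SVP, in electronic energy, moves the barrier, counted from the separated molecules, by 0.2 kcal/mol, which counts as about the same.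

Where does the step lead? The step has a reaction energy of -35.3 kcal/mol in electronic energy between the separate, relaxed molecules of the two sides at ωB97M-V/def2-TZVP//B3LYP-D3(BJ)/def2-SVP in the gas phase. The blind forecast of -28.0 kcal/mol for the reaction energy in electronic energy between the separate, relaxed molecules of the two sides at ωB97M-V/def2-TZVP//B3LYP-D3(BJ)/def2-SVP in the gas phase lies 7.3 kcal/mol over the calculated value. The path has a reaction energy of -30.9 kcal/mol in electronic energy between the minima at the two ends of the path at ωB97M-V/def2-TZVP//B3LYP-D3(BJ)/def2-SVP in the gas phase. The calculation also gives a reaction energy of -37.8 kcal/mol in electronic energy between the minima at the two ends of the path at B3LYP-D3(BJ)/def2-SVP in the gas phase.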